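`C[N+:3](=[CH2:1])[N-:6]C(=O)C(F)(F)F.CC[C:4](C)=[CH2:7]`

Look for the new bonds C1-C4 and N6-C7 in this reaction: `C[N+:3](=[CH2:1])[N-:6]C(=O)C(F)(F)F.CC[C:4](C)=[CH2:7]>>CC[C@:4]1(C)[CH2:1][N:3](C)[N:6](C(=O)C(F)(F)F)[CH2:7]1`. As drawn, from left to right, this step is a 1,3-dipolar cycloaddition of an azomethine imine to an alkene. Both bonds stand on the right side alone. What does each molecule bring? The azomethine imine `[CH2:1]=[N+:3](C)[N-:6]C(=O)C(F)(F)F` is a three-atom chain of C1, N3 and N6. C1 is a methylene end, double-bonded to N3, which carries the formal plus charge and a methyl group. N6 carries the formal minus charge and a trifluoroacetyl group, attached through its carbonyl carbon. The alkene `[CH2:7]=[C:4](C)CC` has its double bond between C4 and C7. C7 is a methylene end, and C4 bears a methyl group and an ethyl group. Which atoms do the new bonds join? C1-C4 ties the methylene end of the azomethine imine to the substituted alkene carbon, and N6-C7 ties the acylated nitrogen to the methylene end of the alkene. C1-N3 drops to a single bond, and C4-C7 drops to a single bond. The product `CC[C@:4]1(C)[CH2:1][N:3](C)[N:6](C(=O)C(F)(F)F)[CH2:7]1` is a five-membered ring of C4, C1, N3, N6 and C7, with both nitrogens formally neutral. What surrounds C4 there? It has four carbon neighbours, C1, C7, the methyl carbon and the ethyl carbon, and the drawing gives it a defined configuration. The zero of every barrier is the separated molecules; the structures are the gas-phase ones throughout, and a solvent model is laid on them in single-point calculations; all barriers rest on electronic energies from B3LYP-D3(BJ)/def2-SVP. The barrier of this step is 8.2 kcal/mol in the gas phase, 9.7 kcal/mol in a conductor-like polarizable continuum model of toluene, and the shift is +1.5 kcal/mol. Looking at all 222 counted steps of this class, this change of medium moves the barrier by +1.6 kcal/mol in the median; +0.8 kcal/mol to +2.6 kcal/mol covers eight of ten steps; this step belongs to those counted and lies within that span. Should a further step of the class come up, the barrier in the gas phase plus 1.6 kcal/mol serves as the estimate of the one in the conductor-like model of toluene; the margin that goes with the estimate is 1.0 kcal/mol, the span's greatest distance from the median; what the margin covers is the shift's spread among the counted steps, not a model's error; at 1.0 kcal/mol the margin is over half of the median's 1.6 kcal/mol: the rule says which way the barrier shifts rather than how far. With this step's own numbers the rule reads 8.2 kcal/mol plus 1.6 kcal/mol, or 9.8 kcal/mol; computed in the conductor-like model of toluene, the barrier is 9.7 kcal/mol; the gap, 0.1 kcal/mol, lies inside the margin; the barrier in the gas phase, left as it is, lies 1.5 kcal/mol from the value computed in the conductor-like model of toluene.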